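Look at what the forecaster had on its desk. You get the same view: two drawn structures, the list of bonds that change, the level of theory, the medium and the question asked. Every number of the calculation was hidden from it, every length, energy and charge. Two molecules are on the board, and partner A is `O=[C:3]=[CH:6]Br`, which bears C3 and C6, and partner B is `[O:2]=[CH:7]c1ccc(F)cc1`, which bears O2 and C7.

Read the drawings with me. In partner A, C3 carries the oxygen and is doubly bonded to C6, and C6 carries the bromine and one hydrogen. In partner B, C7 and O2 form the carbonyl group of an aldehyde, and C7 carries an aryl ring with a fluorine para to it. The product as drawn holds a four-membered ring. What has to happen? Two bonds form, C6-C7 and C3-O2. The C6-C3 double bond drops to a single bond, and the C7-O2 double bond drops to a single bond too.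

What would a reader of structures make of this? The forecaster judged C3 to be the electrophilic site of partner A. It thought the bromine on C6 would make C3 even more electrophilic. It reasoned that a lone pair of O2 should therefore lead the attack. And C7? The forecaster thought C7 would itself be electrophilic. It reasoned that C7 could bond to C6 only once C6 had taken on nucleophilic character, and that this would come from the growing C3-O2 bond. The forecaster pictured C3-O2 well along at the transition state, with C6-C7 trailing it. It guessed a length for each forming bond from that picture. The forecaster concluded that the ring would still be open and that the transition state would be central along the path.

How high should the climb be? The forecaster reasoned that a carbonyl oxygen would be a poor nucleophile and that closing the ring would demand reorganisation. It expected the bromine to soften the barrier. It also reasoned that starting from a complex of the two partners would add to the rise. It guessed a single figure for the barrier from these points.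

Now open the calculation. How long is C6-C7 at the transition state? The optimised structure has C6-C7 measuring 2.54 Å at the transition state, against C6-C7 measuring 1.55 Å at the product end of the path. The blind forecast of 2.25 Å for C6-C7 at the transition state is 0.29 Å shorter than the calculated value.

And C3-O2? The computed geometry shows C3-O2 measuring 1.60 Å, against C3-O2 measuring 1.37 Å at the product end of the path. The blind forecast of 1.85 Å for C3-O2 at the transition state is 0.25 Å longer than the calculated value.

Lengths give one measure and bond orders another: bond orders are Wiberg bond orders in the IAO basis and charges are IAO charges, at B3LYP-D3(BJ)/def2-SVP. The forming bonds show C6-C7 with a bond order of 0.22 at the transition state and C3-O2 with a bond order of 0.61. The two bonds drawn double in the partners show C6-C3 with a bond order of 1.35 and C7-O2 with a bond order of 1.35. How far along the way is that? C6-C7 has made 23% of its change in bond order, and C3-O2 has made 57% of its change in bond order. The two forming bonds have made 40% of their change in bond order on average. The calculation also reports a synchronicity of 0.57 at the transition state.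

What look does that give the transition state? The blind forecast that the transition state would be central holds: this is a central transition state.

And how does the path run? The path has a single stage, and along the path C3-O2 changes before C6-C7.

Where does the charge go? Partner A has taken up 0.16 e of charge at the transition state, and partner B has given up 0.16 e of charge at the transition state. Atom by atom, you can set O2 with a charge of -0.40 e at the reactant end of the path beside O2 with a charge of -0.31 e at the transition state. Next to them stand C7 with a charge of 0.25 e at the reactant end of the path and C7 with a charge of 0.18 e at the transition state.

Now for the energies: what follows is enthalpy at PBE0-D3(BJ)/def2-TZVP on geometries from B3LYP-D3(BJ)/def2-SVP in the gas phase wherever nothing else is named, with each barrier counted from the complex of the two partners. The step as a whole comes with a -28.2 kcal/mol reaction energy in enthalpy between the minima at the two ends of the path at PBE0-D3(BJ)/def2-TZVP//B3LYP-D3(BJ)/def2-SVP in the gas phase. What does each partner pay at the transition state? The 24.2 kcal/mol of electronic energy to distort partner A, the 5.6 kcal/mol of electronic energy to distort partner B and the electronic interaction energy of -19.3 kcal/mol between them add up to the barrier of 10.5 kcal/mol in electronic energy above the separated molecules at B3LYP-D3(BJ)/def2-SVP in the gas phase.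

One climb is left, the one from the complex of the two partners. The calculation gives a barrier in enthalpy above the complex of the two partners at PBE0-D3(BJ)/def2-TZVP//B3LYP-D3(BJ)/def2-SVP in the gas phase that comes to 14.6 kcal/mol. The blind forecast of 27.0 kcal/mol for the barrier in enthalpy above the complex of the two partners at PBE0-D3(BJ)/def2-TZVP//B3LYP-D3(BJ)/def2-SVP in the gas phase lies 12.4 kcal/mol over the calculated value. For steps of this kind the more reliable ωB97M-V/def2-TZVP puts the barrier above the complex of the two partners about 5 kcal/mol higher than PBE0-D3(BJ)/def2-TZVP does.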